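Two bonds have to be made in `O=[C:5]=[C:3](Cl)Cl.FC(F)(F)[C:9]#[C:4]C1OCCO1>>O=[C:5]1[C:3](Cl)(Cl)[C:9](C(F)(F)F)=[C:4]1C1OCCO1`: C3-C9 and C5-C4. As drawn, from left to right, this step is a [2+2] cycloaddition of a ketene with an alkyne to a cyclobutenone. Partner A is `O=[C:5]=[C:3](Cl)Cl`, which bears C3 and C5, and partner B is `FC(F)(F)[C:9]#[C:4]C1OCCO1`, which bears C4 and C9. C3-C5 drops to a single bond. C4-C9 is a triple bond in partner B and a double bond in the product. The drawing severs no bond outright.

Now the neighbours of the reacting atoms. C3 carries two chlorine atoms and C5 the ketene oxygen. C9 carries the trifluoromethyl group, and C4 a ring with two oxygen atoms. The product holds a new four-membered ring.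

Each partner thus offers two unlike carbon atoms, and several things have to be known. Do the two new bonds start to form in one motion, or is one of them established while the other is still a distant contact? Which of C3-C9 and C5-C4 has come further at the saddle point? Where between the ends of the path does that point lie? Which partner gives electrons? How high is the climb, how much of that height rests on the functional, and where does the step end?

The charges are IAO charges and the bond orders are of Wiberg's kind, in the IAO basis, at B3LYP-D3(BJ)/def2-SVP.

The first thing to look at is geometry. The saddle point shows 2.99 Å for C3-C9 and 1.78 Å for C5-C4 at the transition state. For comparison, the product has a C3-C9 distance of 1.52 Å at the product end of the path and a C5-C4 distance of 1.50 Å. Distances alone leave the bonding open, so the electrons come next. The forming bonds reach a bond order of 0.12 for C3-C9 at the transition state and a bond order of 0.49 for C5-C4. The two old multiple bonds stand at a bond order of 1.42 for C3-C5 and a bond order of 2.33 for C4-C9. At the transition state, C5-C4 is further along than C3-C9. The calculation assigns a synchronicity of 0.39 at the transition state. The two forming bonds have made 31% of their change in bond order on average at the transition state, and the transition state is early.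

Which partner gives electrons? Partner B has given up 0.17 e of charge at the transition state. At the ketene's central carbon, the path has C5 with a charge of 0.43 e at the reactant end of the path, and then C5 with a charge of 0.33 e at the transition state.

How high is the saddle point? The level is ωB97M-V/def2-TZVP//B3LYP-D3(BJ)/def2-SVP in the gas phase, the energies are given in free energy (harmonic, 1 atm) and a barrier is counted from the complex of the two partners, unless something else is named. How much of the height rests on the functional? On the geometries optimised at B3LYP-D3(BJ)/def2-SVP, the saddle point's and those of the minima on both sides, the barrier in free energy (harmonic, 1 atm) above the complex of the two partners in the gas phase comes to 22.2 kcal/mol at B3LYP-D3(BJ)/def2-SVP, 22.8 kcal/mol at B3LYP-D3(BJ)/def2-TZVP, 27.6 kcal/mol at M06-2X/def2-TZVP, 19.2 kcal/mol at PBE0-D3(BJ)/def2-SVP and 27.8 kcal/mol at ωB97M-V/def2-TZVP. And a continuum medium? The barrier, counted from the separated molecules, falls by 1.3 kcal/mol on the way from the gas phase into the SMD (solvation model based on density) continuum model of acetonitrile, at B3LYP-D3(BJ)/def2-SVP, in electronic energy. Where does the step end? It ends with a reaction energy of -45.7 kcal/mol between the minima at the two ends of the path, in free energy (harmonic, 1 atm) at ωB97M-V/def2-TZVP//B3LYP-D3(BJ)/def2-SVP in the gas phase.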